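I start with what is drawn. The reactant is `C=C(/C=C\C)c1ccc(F)cc1`, with labels `Fc1ccc([C:5](=[CH2:2])/[CH:4]=[CH:9]\[CH3:6])cc1`. C5 carries the fluorophenyl ring and the methylene end C2. C5 is also joined to C4. C4 and C9 share a double bond, and C9 carries the methyl carbon C6, drawn cis to the C5 branch. H6 sits on C6.

Now the bonds. H6-C6 breaks. H6-C2 forms. C5-C2 drops to a single bond and C4-C5 rises to a double bond. C9-C4 drops to a single bond and C6-C9 rises to a double bond. The result is `C=C/C=C(\C)c1ccc(F)cc1`. One hydrogen travels from one end of the five-carbon chain to the other, and both double bonds move over by one place.

How high is the climb? The forecaster reasoned that the cis methyl group could reach C2 without any prior isomerisation. It expected the cost to lie in partly breaking a bond from carbon to hydrogen and in bending the diene into a cyclic arrangement. The forecaster thought the aryl group on C5 might stabilise the delocalised array somewhat by conjugation, and it thought the fluorine would have only a weak remote effect. The barrier should then lie a little under that of an unsubstituted pentadiene.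

What about the energy of the reaction? The forecaster pictured the reactant as cross-conjugated. It expected the product to profit from a trisubstituted double bond and from linear conjugation of the aryl group with the vinyl end, though it thought the methyl group cis to the vinyl group would take something back. The product should be the stabler side.

I fix my convention: barriers are counted from the reactant at its lowest located minimum; unless something else is named they are given in electronic energy, in the gas phase, at ωB97M-V/def2-TZVP//B3LYP-D3(BJ)/def2-SVP. For this saddle point I get a barrier of 36.5 kcal/mol in electronic energy above the reactant at its lowest located minimum at ωB97M-V/def2-TZVP//B3LYP-D3(BJ)/def2-SVP in the gas phase. On the height: the blind forecast of 34.0 kcal/mol for the barrier in electronic energy above the reactant at its lowest located minimum at ωB97M-V/def2-TZVP//B3LYP-D3(BJ)/def2-SVP in the gas phase came out 2.5 kcal/mol too low. The blind forecast of -4.0 kcal/mol for the reaction energy in electronic energy between the separate, relaxed molecules of the two sides at ωB97M-V/def2-TZVP//B3LYP-D3(BJ)/def2-SVP in the gas phase came out 2.0 kcal/mol too low, which counts as a hit.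

Next question: from where do I count? The path itself ends in a minimum of its own, and from there the calculation gives a barrier of 36.9 kcal/mol in electronic energy above the minimum at the reactant end of the path at ωB97M-V/def2-TZVP//B3LYP-D3(BJ)/def2-SVP in the gas phase.

Then the level. I keep the geometries and change the method: on the geometries optimised at B3LYP-D3(BJ)/def2-SVP, the saddle point's and those of the minima on both sides, the barrier in electronic energy above the reactant at its lowest located minimum in the gas phase comes to 32.3 kcal/mol at B3LYP-D3(BJ)/def2-SVP, 33.8 kcal/mol at B3LYP-D3(BJ)/def2-TZVP, 36.3 kcal/mol at ωB97X-D/6-311+G(d,p), 36.2 kcal/mol at ωB97X-D/def2-TZVP and 36.5 kcal/mol at ωB97M-V/def2-TZVP. Against the geometry's own level, in electronic energy in the gas phase, the change from B3LYP-D3(BJ)/def2-SVP to B3LYP-D3(BJ)/def2-TZVP//B3LYP-D3(BJ)/def2-SVP raises the barrier, counted from the reactant at its lowest located minimum, by 1.4 kcal/mol. With another functional, in electronic energy in the gas phase, the change from B3LYP-D3(BJ)/def2-SVP to ωB97X-D/def2-TZVP//B3LYP-D3(BJ)/def2-SVP raises the barrier, counted from the reactant at its lowest located minimum, by 3.9 kcal/mol.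

The medium is what remains. For toluene, going from the gas phase to the SMD (solvation model based on density) continuum model of toluene at B3LYP-D3(BJ)/def2-SVP, in electronic energy, moves the barrier, counted from the reactant at its lowest located minimum, by 0.5 kcal/mol, which counts as about the same. For acetonitrile, going from the gas phase to the SMD (solvation model based on density) continuum model of acetonitrile at B3LYP-D3(BJ)/def2-SVP, in electronic energy, moves the barrier, counted from the reactant at its lowest located minimum, by 0.7 kcal/mol, which counts as about the same.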